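Start with what is drawn. The diene `[CH2:2]=[CH:5]/[CH:7]=[CH:9]/C(F)(F)F` carries a trifluoromethyl group on C9, while its other end, C2, is a plain methylene. The alkene `N#C/[CH:4]=[CH:8]\C#N` has a cyano group on each of C4 and C8, both on the same side of the double bond. Two bonds form, C2-C4 and C9-C8, and they give the cyclohexene `N#C[C@@H:8]1[C@H:9](C(F)(F)F)[CH:7]=[CH:5][CH2:2][C@@H:4]1C#N`. In the drawing C5-C7 rises to a double bond. C2-C5 drops to a single bond, C7-C9 drops to a single bond, and C4-C8 drops to a single bond. The reacting atoms form a ring of six at the saddle point, and the approach is endo.

The forecaster reasoned that the two cyano groups pull electron density out of the alkene and strengthen its interaction with the diene. It thought the trifluoromethyl group would work against this by making the diene a poorer donor, so the barrier should sit somewhat above that of an alkyl-substituted diene. For the reaction energy the forecaster argued that trading two pi bonds for two sigma bonds should release a good deal of energy, and that the substituents would change this only slightly.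

A word on bookkeeping comes before any energy: unless something else is named, an energy here is an electronic energy at ωB97M-V/def2-TZVP on geometries from B3LYP-D3(BJ)/def2-SVP in the gas phase, and a barrier is counted from the separated molecules. For this cycloaddition the calculation gives a barrier of 19.5 kcal/mol in electronic energy above the separated molecules at ωB97M-V/def2-TZVP//B3LYP-D3(BJ)/def2-SVP in the gas phase. On the height of that climb, the blind forecast of 21.0 kcal/mol for the barrier in electronic energy above the separated molecules at ωB97M-V/def2-TZVP//B3LYP-D3(BJ)/def2-SVP in the gas phase lies 1.5 kcal/mol over the calculated value and counts as a hit. The blind forecast of -35.0 kcal/mol for the reaction energy in electronic energy between the separate, relaxed molecules of the two sides at ωB97M-V/def2-TZVP//B3LYP-D3(BJ)/def2-SVP in the gas phase lies 11.2 kcal/mol over the calculated value.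

That same saddle point can be quoted in other kinds of energy. As a first correction, going from electronic energy to electronic energy with zero-point energy at B3LYP-D3(BJ)/def2-SVP in the gas phase raises the barrier, counted from the separated molecules, by 1.7 kcal/mol. One step on, going from electronic energy to enthalpy at B3LYP-D3(BJ)/def2-SVP in the gas phase moves the barrier, counted from the separated molecules, by 0.9 kcal/mol, which counts as about the same. The free energy is a different matter: going from electronic energy to free energy (harmonic, 1 atm) at B3LYP-D3(BJ)/def2-SVP in the gas phase raises the barrier, counted from the separated molecules, by 15.0 kcal/mol. The standard state of a free energy in a liquid medium is a fixed concentration of one mole per litre for every species, in place of a fixed gas pressure. On that footing the result is a barrier of 32.6 kcal/mol in free energy (harmonic, 1 M) above the separated molecules at ωB97M-V/def2-TZVP//B3LYP-D3(BJ)/def2-SVP in the gas phase. With the soft vibrations handled after Grimme, the computed value is a barrier of 35.2 kcal/mol in free energy (low modes after Grimme, 1 atm) above the separated molecules at ωB97M-V/def2-TZVP//B3LYP-D3(BJ)/def2-SVP in the gas phase.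

The method used on the fixed geometries is the other thing that can be varied: keeping the structures of the saddle point and of the minima on both sides as B3LYP-D3(BJ)/def2-SVP gave them, the barrier in electronic energy above the separated molecules in the gas phase is 13.0 kcal/mol at B3LYP-D3(BJ)/def2-SVP, 14.5 kcal/mol at M06-2X/6-31G(d), 19.7 kcal/mol at ωB97X-D/6-311+G(d,p), 16.8 kcal/mol at ωB97X-D/def2-SVP and 19.5 kcal/mol at ωB97M-V/def2-TZVP. Against the geometry's own method, in electronic energy in the gas phase, the change from B3LYP-D3(BJ)/def2-SVP to M06-2X/6-31G(d)//B3LYP-D3(BJ)/def2-SVP raises the barrier, counted from the separated molecules, by 1.5 kcal/mol. With another functional, in electronic energy in the gas phase, the change from B3LYP-D3(BJ)/def2-SVP to ωB97X-D/def2-SVP//B3LYP-D3(BJ)/def2-SVP raises the barrier, counted from the separated molecules, by 3.8 kcal/mol. Finally, in electronic energy in the gas phase, the change from B3LYP-D3(BJ)/def2-SVP to ωB97X-D/6-311+G(d,p)//B3LYP-D3(BJ)/def2-SVP raises the barrier, counted from the separated molecules, by 6.7 kcal/mol.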